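`C=C[C:6](C(=O)OC)=[N+:4]=[N-:8].c1coc([C:7]#[CH:3])n1`

The diazo carbon C6 of `C=C[C:6](C(=O)OC)=[N+:4]=[N-:8]` carries a vinyl group and an ester group, and the chain N4, N8 runs out from it to the terminal nitrogen. N8 bears no substituent at all. In `c1coc([C:7]#[CH:3])n1` the triple bond links two carbons of unlike character: C7 bears the oxazole ring, attached through the ring carbon between its oxygen and its nitrogen, while C3 bears only the alkyne hydrogen. One end of each partner therefore carries substituents, and the other end of the alkyne and of the diazo unit stands open.

Two bonds form on each path, and the fork lies in which alkyne carbon goes to which end of the diazo unit. The name of each path says where the substituted alkyne carbon C7 ends up. On the substituted carbon at carbon path the new bonds are C6-C7 and N8-C3, as drawn in `C=C[C:6](C(=O)OC)=[N+:4]=[N-:8].c1coc([C:7]#[CH:3])n1>>C=C[C@@:6]1(C(=O)OC)[N:4]=[N:8][CH:3]=[C:7]1c1ncco1`. On the substituted carbon at nitrogen path they are C6-C3 and N8-C7, as drawn in `C=C[C:6](C(=O)OC)=[N+:4]=[N-:8].c1coc([C:7]#[CH:3])n1>>C=C[C@:6]1(C(=O)OC)[N:4]=[N:8][C:7](c2ncco2)=[CH:3]1`. Each path closes a ring of five atoms, and in either product C6-N4 drops to a single bond and C3-C7 drops from a triple to a double bond. C6 ends up as a ring carbon with four substituents. The oxazole ring stands on the neighbouring ring carbon in `C=C[C@@:6]1(C(=O)OC)[N:4]=[N:8][CH:3]=[C:7]1c1ncco1` and on the carbon attached to N8 in `C=C[C@@]1(C(=O)OC)C=C(c2ncco2)N=N1`.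

From these structures the forecaster reasoned that C6 would act as the nucleophilic end of the dipole and N8 as its electrophilic end. The forecaster thought that the oxazole ring would withdraw electrons from the triple bond and leave C3 as the more electrophilic alkyne carbon. The forecaster argued that pairing C6 with C3 and N8 with C7 would give the better orbital overlap. The forecaster judged that the two groups on C6 would stand in the way of the ring on C7 and that N8 would leave that ring free. The forecaster expected that the substituted carbon at nitrogen path would have the lower barrier.

Unless something else is named, an energy here is an electronic energy at ωB97M-V/def2-TZVP on geometries from B3LYP-D3(BJ)/def2-SVP in the gas phase and a barrier is counted from the separated molecules. The blind forecast that the substituted carbon at nitrogen path would have the lower barrier does not hold: the barrier in electronic energy above the separated molecules at ωB97M-V/def2-TZVP//B3LYP-D3(BJ)/def2-SVP in the gas phase on the substituted carbon at carbon path, 18.5 kcal/mol, and that on the substituted carbon at nitrogen path, 18.2 kcal/mol, are about the same. The barrier in electronic energy above the separated molecules at ωB97M-V/def2-TZVP//B3LYP-D3(BJ)/def2-SVP in the gas phase of the substituted carbon at nitrogen path and that of the substituted carbon at carbon path lie 0.3 kcal/mol apart, which counts as about the same. The substituted carbon at nitrogen path and the substituted carbon at carbon path lie too close to name a winner.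

What do the two saddle points look like? In each, the reacting atoms form a ring of five atoms, and the ester carbonyl group on C6 is s-trans, its oxygen on the side of its bond to C6 away from C6-N4. The bond orders are of Wiberg's kind, in the IAO basis and the charges are IAO charges, at B3LYP-D3(BJ)/def2-SVP. The transition state is early in both paths. The two new bonds stand at 2.36 Å for C6-C7 and 2.03 Å for N8-C3 at the transition state of the substituted carbon at carbon path. Their counterparts stand at 2.19 Å for C6-C3 and 2.25 Å for N8-C7 at the transition state of the substituted carbon at nitrogen path.

The alkyne carbons appear as C7 with a charge of -0.07 e at the transition state of the substituted carbon at carbon path and C3 with a charge of -0.16 e. In the rival orientation the two atoms appear as C7 with a charge of -0.08 e at the transition state of the substituted carbon at nitrogen path and C3 with a charge of -0.18 e. At the outer atoms of the diazo unit, the two paths are about the same in the charge on C6 and the charge on N8, all at the transition state.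

Now the two ring products. The reaction energy in electronic energy between the separate, relaxed molecules of the two sides at ωB97M-V/def2-TZVP//B3LYP-D3(BJ)/def2-SVP in the gas phase on the substituted carbon at nitrogen path, -45.0 kcal/mol, is higher than that on the substituted carbon at carbon path, -47.4 kcal/mol. The two saddle points also have a second pair of barriers. The barrier in electronic energy above the separated molecules at B3LYP-D3(BJ)/def2-SVP in the gas phase on the substituted carbon at carbon path, 13.1 kcal/mol, is lower than that on the substituted carbon at nitrogen path, 14.8 kcal/mol.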